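`C/[CH:3]=[C:4](\C)[N:7](C)[C:9](N)=O`

The bonds change among four atoms, C3, C4, N7 and C9, and at the saddle point these reacting atoms form a ring of four. The whole step is `C/[CH:3]=[C:4](\C)[N:7](C)[C:9](N)=O>>C[CH:3]([C:9](N)=O)/[C:4](C)=[N:7]/C`.

What do the drawn structures say about it? In the reactant `C/[CH:3]=[C:4](\C)[N:7](C)[C:9](N)=O` the carbonyl carbon C9 of the urea group is bonded to N7. N7 also carries a methyl group and is bonded to C4, which is joined to C3 by a double bond. In the product `C/[N:7]=[C:4](\C)[CH:3](C)[C:9](N)=O` the same carbon C9, still bearing its oxygen and its amino group, stands on C3.

Which bonds must change for that? C9-C3 forms. N7-C9 breaks. C4-C3 drops to a single bond. N7-C4 rises to a double bond. The carbamoyl group thus moves from nitrogen to carbon within one molecule, and the atom count on both sides is the same.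

How are the energies of this step counted? In what comes now, barriers are counted from the minimum at the reactant end of the path; unless something else is named they are given in electronic energy, in the gas phase, at B3LYP-D3(BJ)/def2-SVP. This is also the level at which the saddle point and the two minima next to it were optimised; every other level named below is a single point on those structures.

How high is the saddle point at the level of the geometries? The calculation finds a barrier of 57.7 kcal/mol in electronic energy above the minimum at the reactant end of the path at B3LYP-D3(BJ)/def2-SVP in the gas phase. For the two ends of the path it yields a reaction energy in electronic energy between the minima at the two ends of the path at B3LYP-D3(BJ)/def2-SVP in the gas phase that comes to 1.3 kcal/mol.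

What comes out when the name of the level lacks the dispersion term and keeps the basis set? Here the step has a barrier of 57.2 kcal/mol in electronic energy above the minimum at the reactant end of the path at B3LYP/def2-SVP//B3LYP-D3(BJ)/def2-SVP in the gas phase. As for the shift, going from B3LYP-D3(BJ)/def2-SVP to B3LYP/def2-SVP//B3LYP-D3(BJ)/def2-SVP, in electronic energy in the gas phase, moves the barrier, counted from the minimum at the reactant end of the path, by 0.5 kcal/mol, which counts as about the same. The two minima are separated by a reaction energy in electronic energy between the minima at the two ends of the path at B3LYP/def2-SVP//B3LYP-D3(BJ)/def2-SVP in the gas phase that comes to 1.4 kcal/mol.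

What does the third level give, whose name differs in both parts? The computed result is a barrier of 58.3 kcal/mol in electronic energy above the minimum at the reactant end of the path at M06-2X/def2-TZVP//B3LYP-D3(BJ)/def2-SVP in the gas phase. Between the ends of the path there is a reaction energy in electronic energy between the minima at the two ends of the path at M06-2X/def2-TZVP//B3LYP-D3(BJ)/def2-SVP in the gas phase that comes to 1.6 kcal/mol. Against the level of the geometries, going from B3LYP-D3(BJ)/def2-SVP to M06-2X/def2-TZVP//B3LYP-D3(BJ)/def2-SVP, in electronic energy in the gas phase, moves the barrier, counted from the minimum at the reactant end of the path, by 0.7 kcal/mol, which counts as about the same.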